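I begin with the rings of molecule A, `CN1CCN(c2ccc([N+](=O)[O-])[c:6]([NH:1][C:3]([c:2]3ccccc3)=[O:5])c2)CC1`. A piperazine ring carries a methyl group on one nitrogen. Its other nitrogen bonds directly to a benzene ring. That benzene ring holds a nitro group across from the piperazine link. The ring carbon beside the nitro-bearing carbon is C6, and C6 bonds to the amide nitrogen N1. N1 also holds H1 and the carbonyl carbon C3. C3 holds O5 and a phenyl ring, joined at C2.

Next comes molecule B, `Cc1cccc(C)[c:10]1[NH:9][C:8]([C@@H:7](C1CCCCC1)[NH:12]C(=O)c1ccccc1O)=[O:11]`. Its rings sit apart along a chain. A benzene ring bonds through C10 to N9, with a methyl group on each ring carbon beside C10. A cyclohexane ring hangs on C7. A benzene ring with a hydroxy group sits at the far end, joined through another amide to the nitrogen on C7. That nitrogen holds H12.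

OrbMol v2 (a neural network potential) supplied the structures and energies. I compare the moving parts. N1 and N9 each hold an aromatic carbon, a hydrogen and a carbonyl carbon.

Each shows a turn about the carbon-nitrogen bond of an N-aryl amide. I also see what differs there. C3 bears a phenyl ring, while C8 bears C7, a saturated carbon with a nitrogen and a cyclohexane ring. C6 has a nitro-bearing neighbour on one side, while C10 has a methyl-bearing neighbour on each side.

The molecules differ in more than the groups next to the axis. I walk molecule A first. Which atoms trade sides? In the first minimum C6 of molecule A stands on the side of O5, and in the second minimum H1 does. In the first minimum the torsion O5-C3-N1-H1 of molecule A is about 175°, at the saddle point 80°, in the second minimum about 15°. The torsion O5-C3-N1-C6 of molecule A moves from about -5° through -73° in the transition structure to about -160°. What does the axis do? C3-N1 of molecule A moves from 1.37 Å through 1.44 Å at the saddle point to 1.39 Å. What shape does the nitrogen take? At the transition state the angle sum at N1 of molecule A comes to about 355°; it is 360° in the first minimum and 360° in the second minimum. At the saddle point C6 and H1 of molecule A straddle the carbonyl plane and lean toward O5. What else moves? The group joined through C3-C2 of molecule A turns as well. C3-C2 of molecule A goes from 1.50 Å in the first minimum to 1.49 Å at the saddle and to 1.50 Å in the second minimum. What about the carbonyl? At the saddle point C3-O5 of molecule A comes to 1.20 Å; it is 1.22 Å in the first minimum and 1.21 Å in the second minimum. I turn to the energies.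

The zero is the first minimum, with gas-phase electronic energy. I note a 13.1 kcal/mol barrier for molecule A.

A single starting conformer stands behind each barrier. The end of molecule A lies 4.6 kcal/mol above the start. I also write down a return barrier of molecule A of 8.5 kcal/mol.

Now I walk the other amide. C10 and H9 of molecule B trade places: C10 is on the side of O11 in the first minimum, H9 in the second minimum. C8-N9 of molecule B goes from 1.36 Å in the first minimum to 1.44 Å at the saddle point and to 1.36 Å in the second minimum. A turn about C8-C7 of molecule B comes with the motion. Where does H12 go? The distance H12···O11 of molecule B is 2.1 Å in the first minimum, 2.2 Å at the saddle point and 3.2 Å in the second minimum. I land on a saddle point 18.4 kcal/mol above the start for molecule B. Counted from the start, the final form of molecule B is 2.3 kcal/mol higher.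

A single transition state was located for each molecule, and more may exist. I note that and move on.

OrbMol v2 approximates ωB97M-V in def2-TZVPD. I set the barriers side by side.

The barrier of molecule B is 5.3 kcal/mol higher than that of molecule A.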